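In the azide `[N-:8]=[N+:6]=[N:5]c1cccc(Cl)c1`, N5 bears a chlorophenyl ring with the chlorine meta to the azide chain, N6 is the middle nitrogen and N8 is the terminal one. In the alkene `[CH2:3]=[CH:7]CC#N`, C7 bears a cyanomethyl group and C3 is a bare methylene end. Drawn out, the step is `Clc1cccc([N:5]=[N+:6]=[N-:8])c1.N#CC[CH:7]=[CH2:3]>>N#CC[C@@H:7]1[N:5](c2cccc(Cl)c2)[N:6]=[N:8][CH2:3]1`. The step drawn here, read from left to right, is a 1,3-dipolar cycloaddition of an azide to an alkene. Two bonds form, N5-C7 and N8-C3, and the reacting atoms make a ring of five atoms at the transition state. N5-N6 drops to a single bond, and C7-C3 drops to a single bond.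

The forecaster reasoned that the alkene would be only weakly activated, since the cyano group would sit too far off to conjugate with it. The meta chlorine was expected to make the azide a somewhat better electrophilic partner. The forecaster judged the electronic match poor all the same. The forecaster concluded that this poor match would push the barrier up. The forecaster reasoned that turning two pi bonds into two sigma bonds should make the step clearly exothermic, and that the lost stabilisation of the azide would temper this.

The first question is how high the saddle point stands. What follows is electronic energy at ωB97M-V/def2-TZVP on geometries from B3LYP-D3(BJ)/def2-SVP in the gas phase, with each barrier counted from the separated molecules, wherever nothing else is named. The saddle point carries an 18.1 kcal/mol barrier above the separated molecules, in electronic energy at ωB97M-V/def2-TZVP//B3LYP-D3(BJ)/def2-SVP in the gas phase. The blind forecast of 22.0 kcal/mol for the barrier in electronic energy above the separated molecules at ωB97M-V/def2-TZVP//B3LYP-D3(BJ)/def2-SVP in the gas phase lies 3.9 kcal/mol over the calculated value.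

The first correction is zero-point energy, which leaves a 19.3 kcal/mol barrier above the separated molecules, in electronic energy with zero-point energy at ωB97M-V/def2-TZVP//B3LYP-D3(BJ)/def2-SVP in the gas phase. The enthalpy of activation is the difference in enthalpy between the saddle point and the separated molecules. On that scale the step shows an 18.7 kcal/mol barrier above the separated molecules, in enthalpy at ωB97M-V/def2-TZVP//B3LYP-D3(BJ)/def2-SVP in the gas phase. The free-energy scale starts from a 32.1 kcal/mol barrier above the separated molecules, in free energy (harmonic, 1 atm) at ωB97M-V/def2-TZVP//B3LYP-D3(BJ)/def2-SVP in the gas phase. Another treatment of the low modes yields a 33.2 kcal/mol barrier above the separated molecules, in free energy (low modes after Grimme, 1 atm) at ωB97M-V/def2-TZVP//B3LYP-D3(BJ)/def2-SVP in the gas phase. A change of standard state gives a 30.2 kcal/mol barrier above the separated molecules, in free energy (harmonic, 1 M) at ωB97M-V/def2-TZVP//B3LYP-D3(BJ)/def2-SVP in the gas phase. That standard state, joined to the other treatment of the low modes, gives a 31.3 kcal/mol barrier above the separated molecules, in free energy (low modes after Grimme, 1 M) at ωB97M-V/def2-TZVP//B3LYP-D3(BJ)/def2-SVP in the gas phase.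

The choice of functional and basis set is the next variable. Turning to it, with the saddle point and the minima on both sides kept as optimised at B3LYP-D3(BJ)/def2-SVP, the barrier in electronic energy above the separated molecules in the gas phase comes to 11.8 kcal/mol at B3LYP-D3(BJ)/def2-SVP, 14.9 kcal/mol at PBE0-D3(BJ)/def2-TZVP, 16.9 kcal/mol at ωB97X-D/6-311+G(d,p) and 18.1 kcal/mol at ωB97M-V/def2-TZVP. Against the level of the geometries, from B3LYP-D3(BJ)/def2-SVP to PBE0-D3(BJ)/def2-TZVP//B3LYP-D3(BJ)/def2-SVP the barrier, counted from the separated molecules, rises by 3.1 kcal/mol; both barriers are in electronic energy in the gas phase. From B3LYP-D3(BJ)/def2-SVP to ωB97X-D/6-311+G(d,p)//B3LYP-D3(BJ)/def2-SVP the barrier, counted from the separated molecules, rises by 5.1 kcal/mol; both barriers are in electronic energy in the gas phase.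

The path ends at the five-membered ring of `N#CC[C@H]1CN=NN1c1cccc(Cl)c1`. The step has a reaction energy of -24.3 kcal/mol between the minima at the two ends of the path, in electronic energy at ωB97M-V/def2-TZVP//B3LYP-D3(BJ)/def2-SVP in the gas phase. The geometry's own level returns a reaction energy of -20.6 kcal/mol between the minima at the two ends of the path, in electronic energy at B3LYP-D3(BJ)/def2-SVP in the gas phase. The step also has a reaction energy of -30.8 kcal/mol between the separate, relaxed molecules of the two sides, in electronic energy at ωB97M-V/def2-TZVP//B3LYP-D3(BJ)/def2-SVP in the gas phase. The blind forecast of -28.0 kcal/mol for the reaction energy in electronic energy between the separate, relaxed molecules of the two sides at ωB97M-V/def2-TZVP//B3LYP-D3(BJ)/def2-SVP in the gas phase lies 2.8 kcal/mol over the calculated value.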